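`CC(=O)N[CH2:7][CH2:8][Se@@:1](C)=[O:5]>>CC(=O)N[CH:7]=[CH2:8].C[Se:1][OH:5]`

`C[Se@:1](=[O:5])[CH2:8][CH2:7]c1ccco1>>C[Se:1][OH:5].c1coc([CH:7]=[CH2:8])c1`

The two reactions shown share their class: either one, taken from left to right as drawn, is a selenoxide syn elimination.

The single change between the two structures is the group on C7: in the acetamido member it is an acetamido group, bound through its nitrogen, and in the 2-furyl member a 2-furyl group, bound through the ring carbon next to the ring oxygen. The left-hand side of each reaction holds one molecule, in which C7 carries that group and H7 and is bonded to C8, C8 is bonded to Se1, and Se1 carries a methyl group and a double-bonded O5. The right-hand side holds two molecules: an alkene with C7 and C8 as its double-bonded carbons, and a chain that runs from the methyl group through Se1 and O5 to H7. In both members H7-O5 forms as a new bond, H7-C7 breaks and C8-Se1 breaks, while C7-C8 rises to a double bond and Se1-O5 drops to a single bond. The changed group stands directly on C7, an atom whose bonds change, on both sides. On the left-hand side C8 lies next along the chain from C7, with Se1 beyond it; on the right-hand side the group belongs to the alkene, while Se1, O5 and H7 belong to the other molecule.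

The level B3LYP-D3(BJ)/def2-SVP and electronic energy are common to the four reaction energies; both reaction energies are defined alike: the difference between the separate, relaxed molecules of the two sides, with the left-hand side subtracted; in the solvent model no structure is relaxed again: reactants and products stand as optimised in the gas phase; lower means further towards the negative; at 1.0 kcal/mol or less apart, two reaction energies are too close to call. In the gas phase, 0.1 kcal/mol is computed as the reaction energy of the acetamido member, -2.7 kcal/mol as that of the 2-furyl member; the two differ by 2.8 kcal/mol, with the 2-furyl member the lower. The reaction energies in a conductor-like polarizable continuum model of acetonitrile are 0.4 kcal/mol (the acetamido member) and -0.3 kcal/mol (the 2-furyl member): too close to call, the difference being 0.7 kcal/mol. On paper, the 2-furyl member's reaction forwards and the acetamido member's backwards add up to an exchange, whose energy is the 2-furyl member's reaction energy less the acetamido member's. Between the gas phase and the conductor-like model of acetonitrile the shifts in reaction energy are +0.3 kcal/mol for the acetamido member, +2.4 kcal/mol for the 2-furyl member: the difference goes from -2.8 kcal/mol to -0.7 kcal/mol, a change of 2.1 kcal/mol. In this class, where 67 pairs of 71 reactions are counted, signs aside, the median is 1.1 kcal/mol for a reaction energy's shift and 1.1 kcal/mol for a difference's change, and 1.7 kcal/mol bounds the change in eight pairs out of ten; a lower member is named in the gas phase in 49 pairs; in the conductor-like model of acetonitrile that member stays lower in 40, gives way in none, and the call is too close in 9; the pairs counted for the class include this pair. Looking ahead to the next pair of this class, estimate the difference in the conductor-like model of acetonitrile by the one in the gas phase; eight times out of ten the two lie within 1.7 kcal/mol; the lower member stays the lower in 40 of 49 pairs that can be ranked; single reaction energies are shifted no more than differences in this class: 1.1 kcal/mol against 1.1 kcal/mol in the median; the accuracy of the continuum model is not what these counts test. Held against that rule, this pair's difference changes by 2.1 kcal/mol, outside the rule's 1.7 kcal/mol; and a ranking is possible in the gas phase (the 2-furyl member lower) but not in the conductor-like model of acetonitrile.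

How often such an estimate holds was counted on some computed cases of the class; for further cases it may hold less often.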